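How far along its path does the saddle point of this step lie, how does that go with the reaction energy inside its class and from class to class, and does this step go with its class?

At the reactant end of the path, before any bond has started to change, stand the two partners of the reaction `O=[S:5]1CCC1.Clc1ccc([C:9](=[O:4])[O:3][OH:8])cc1>>O=[S:5]1(=[O:8])CCC1.Clc1ccc([C:9]([OH:4])=[O:3])cc1`. One partner, `O=[S:5]1CCC1`, is a saturated ring of four atoms: one sulfur and three carbons, each carbon a methylene group. The sulfur, S5, carries one oxygen outside the ring, and its other two neighbours are the methylene carbons of the ring. The other partner, `[O:4]=[C:9]([O:3][OH:8])c1ccc(Cl)cc1`, is a benzene ring with two substituents para to each other: a chlorine atom and the peracid group, whose carbon is C9. C9 holds a double bond to O4 and a single bond to O3; O3 is joined to O8, and O8 carries H8. The step drawn here, read from left to right, is an oxidation of a sulfoxide to a sulfone by a peracid.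

S5 is the atom that receives an oxygen, and the oxygen it receives is O8, the end of the peracid chain. S5-O8 forms. O8-O3 breaks, and this parts O8 from the acid. O8-H8 breaks as well, and H8 goes to the other oxygen on C9: H8-O4 forms. Two bonds form and two break. C9 has a change of its own as drawn: O3-C9 rises to a double bond and C9-O4 drops to a single bond, so the two oxygens on C9 exchange their roles. At the product end stands the sulfone `O=[S:5]1(=[O:8])CCC1`, in which S5 carries O8 and its original oxygen, and the ring of four atoms is intact. Beside it stands the carboxylic acid `[O:3]=[C:9]([OH:4])c1ccc(Cl)cc1`, with O3 as its carbonyl oxygen and O4, now bearing the former H8, as its hydroxyl oxygen. The groups next to the reacting atoms stay in place at both ends: the two methylene carbons and the original oxygen at S5, the benzene ring with its para chlorine at C9.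

At B3LYP-D3(BJ)/def2-SVP in the gas phase: electronic energies, counted from the complex of the two partners; a bond's progress is the share made of its change in Wiberg bond order between the path's two ends. 13.3 kcal/mol is the barrier, -63.0 kcal/mol the reaction energy. At the saddle point S5-O8 measures 2.11 Å (bond order 0.34), H8-O4 measures 1.66 Å (bond order 0.14), O8-H8 measures 1.01 Å (bond order 0.72) and O8-O3 measures 1.80 Å (bond order 0.51). On the mean the four forming and breaking bonds have come 24% of their way at the saddle point; the 47 steps of its class computed alike show a median of 24%, eight of ten between 21% and 26%: this step lies inside that span. Halved at the median of their reaction energies, -64.1 kcal/mol, these steps show a median of 23% at the saddle points of the more downhill half and of 25% in the other half: 2 points apart, the more downhill half the less far along, but step by step the tie is weak (a correlation of +0.46 between reaction energy and progress; under +0.50): in this class the two halves do not part clearly; this step is of the less downhill half. Three classes, computed alike and ordered by their median reaction energies, each with that median and, behind it, the median of how far the bonds have come at its saddle points: this step's own class, 47 steps: -64.1 kcal/mol, 24%; 44 steps of the kind an uncatalysed four-centre hydrosilylation of carbon dioxide: -12.1 kcal/mol, 49%; 49 steps of the kind a 1,5-shift of a silyl group between the two oxygens of a silyl enol ether of a 1,3-dicarbonyl compound: +0.7 kcal/mol, 50%. On a next step of this step's class allow for 3 points to either side of the class's median: eight of ten or more of its steps lie within that. A basis as small as def2-SVP describes oxidised sulfur poorly. B3LYP-D3(BJ)/def2-SVP puts this step's reaction energy too high: on the same geometries ωB97M-V/def2-TZVP gives -78.6 kcal/mol. At ωB97M-V/def2-TZVP the median reaction energy for this step's class would be about -78 kcal/mol in place of -64.1 kcal/mol.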